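`C[B:1](C)[C:7](C)(C)[C:3](C(F)(F)F)=[O:5]`

On the left, B1 carries two methyl groups and is bonded to C7, a carbon with two methyl groups of its own. Next to C7 stands C3, which holds the trifluoromethyl group and the carbonyl oxygen O5. The step as drawn is `C[B:1](C)[C:7](C)(C)[C:3](C(F)(F)F)=[O:5]>>C[B:1](C)[O:5][C:3](C(F)(F)F)=[C:7](C)C`. As drawn, from left to right, this step is a 1,3-shift of boron from carbon to oxygen in an alpha-boryl ketone. On the right, B1 is bonded to O5, and the trifluoromethyl group is still on C3. B1-O5 forms and B1-C7 breaks. C7-C3 rises to a double bond, and C3-O5 drops to a single bond.

Someone planning to make this enol-type product wants to know two things: how high is the climb, and where does the step end? From these structures one would expect the lone pair on O5 to reach into the empty orbital on boron, with the B1-C7 electrons sliding toward C7-C3. The forecaster reasoned that no significant charge should build up and that the shift should be easy. The forecaster reasoned that releasing boron from the quaternary C7 should weaken B1-C7 and ease the barrier. It thought that the trifluoromethyl group should make O5 a poorer donor and push the barrier up, and that the two effects should offset each other. The forecaster expected a clear release of energy, with the boron-oxygen bond gained outweighing both the boron-carbon bond lost and the cost of giving up the carbonyl.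

To put a number on the climb, unless the sentence names something else, read every energy as electronic energy at ωB97M-V/def2-TZVP on geometries from B3LYP-D3(BJ)/def2-SVP in the gas phase and every barrier as measured from the reactant at its lowest located minimum. The saddle point on this path comes with a 15.7 kcal/mol barrier above the reactant at its lowest located minimum, in electronic energy at ωB97M-V/def2-TZVP//B3LYP-D3(BJ)/def2-SVP in the gas phase. The blind forecast of 12.0 kcal/mol for the barrier in electronic energy above the reactant at its lowest located minimum at ωB97M-V/def2-TZVP//B3LYP-D3(BJ)/def2-SVP in the gas phase came out 3.7 kcal/mol too low.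

For this saddle point, level after level on the same structures (the saddle point and the minima on both sides, from B3LYP-D3(BJ)/def2-SVP), the barrier in electronic energy above the reactant at its lowest located minimum in the gas phase reads 16.1 kcal/mol at B3LYP-D3(BJ)/def2-SVP, 14.9 kcal/mol at M06-2X/6-31G(d), 14.0 kcal/mol at PBE0-D3(BJ)/def2-TZVP and 15.7 kcal/mol at ωB97M-V/def2-TZVP. Taken one at a time, going from B3LYP-D3(BJ)/def2-SVP to M06-2X/6-31G(d)//B3LYP-D3(BJ)/def2-SVP, in electronic energy in the gas phase, lowers the barrier, counted from the reactant at its lowest located minimum, by 1.2 kcal/mol. Likewise, going from B3LYP-D3(BJ)/def2-SVP to PBE0-D3(BJ)/def2-TZVP//B3LYP-D3(BJ)/def2-SVP, in electronic energy in the gas phase, lowers the barrier, counted from the reactant at its lowest located minimum, by 2.1 kcal/mol.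

Now for where the step leads. The path ends at a reaction energy that comes to -26.6 kcal/mol between the minima at the two ends of the path, in electronic energy at ωB97M-V/def2-TZVP//B3LYP-D3(BJ)/def2-SVP in the gas phase. The same path shows a reaction energy that comes to -28.9 kcal/mol between the minima at the two ends of the path, in electronic energy at B3LYP-D3(BJ)/def2-SVP in the gas phase. The two species come to a reaction energy that comes to -23.1 kcal/mol between the reactant and the product, each at its lowest located minimum, in electronic energy at ωB97M-V/def2-TZVP//B3LYP-D3(BJ)/def2-SVP in the gas phase. The blind forecast of -18.0 kcal/mol for the reaction energy in electronic energy between the reactant and the product, each at its lowest located minimum at ωB97M-V/def2-TZVP//B3LYP-D3(BJ)/def2-SVP in the gas phase came out 5.1 kcal/mol too high.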